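Groups at the reacting atoms, as drawn in `Cl[C:1]([CH:6]=[CH2:4])=[CH2:9].CC[C:2](C)=[S:7]>>CC[C@:2]1(C)[CH2:9][C:1](Cl)=[CH:6][CH2:4][S:7]1`: the chlorine sits on C1, right beside the methylene end C9, while the other methylene end, C4, has C6 as its neighbour, and C6 carries a hydrogen. The step drawn here, read from left to right, is a hetero-Diels-Alder reaction of a diene with a thiocarbonyl compound. The diene is `[CH2:4]=[CH:6][C:1](=[CH2:9])Cl`, a chain of four carbons with its double bonds at C9-C1 and C6-C4. The thiocarbonyl partner is `CC[C:2](C)=[S:7]`: C2 carries a methyl and an ethyl group and is double-bonded to S7. Two bonds form: C9-C2 joins the methylene end beside the chlorine to the thiocarbonyl carbon, and C4-S7 joins the other methylene end to the sulfur. C2-S7, C9-C1 and C6-C4 each drop to a single bond, and C1-C6 rises to a double bond. New in the product `CC[C@:2]1(C)[CH2:9][C:1](Cl)=[CH:6][CH2:4][S:7]1` is a six-membered ring with one sulfur in it. C2 is now a stereocentre bearing methyl, ethyl, S7 and C9, and the chlorine stands on a ring alkene carbon. Electronic energies in the gas phase, barriers from the separated molecules; both levels on geometries from B3LYP-D3(BJ)/def2-SVP. The barrier of this step: 17.1 kcal/mol at B3LYP/def2-SVP; 6.5 kcal/mol at B3LYP-D3(BJ)/def2-SVP; the move, -10.6 kcal/mol. The median move among 148 steps of its class computed alike is -12.4 kcal/mol; eight of ten of those steps lie between -14.7 kcal/mol and -9.6 kcal/mol: this step lies inside that span. The class's median added to the barrier at B3LYP/def2-SVP estimates the barrier at B3LYP-D3(BJ)/def2-SVP for a next step computed alike, 2.8 kcal/mol being the allowance: of the steps counted, eight of ten or more bear that out. The bare distance between this step's two barriers is 10.6 kcal/mol; the class's median added gives a sum of 4.7 kcal/mol, 1.8 kcal/mol away: within the allowance. This step does not belong to the 148 steps counted.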